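In the reaction `Fc1c(F)c(F)c(/[CH:3]=[CH:5]/[CH2:7][Si:2](F)(F)F)c(F)c1F>>Fc1c(F)c(F)c([C@H:3]([CH:5]=[CH2:7])[Si:2](F)(F)F)c(F)c1F`, silicon Si2 carries three fluorines and stands on the methylene carbon C7, at one end of a chain of three carbons. The other end of that chain, C3, carries one hydrogen and a pentafluorophenyl ring, a six-membered ring of carbons joined to C3 through one ring carbon, with a fluorine on each of the other five. Between these two ends stands C5, with one hydrogen, joined to C3 by a double bond and to C7 by a single bond. The reactant is a neutral molecule with no formal charge on any atom, and the product is an isomer of it: no atom enters or leaves. Silicon Si2 moves from one end of the chain to the other, as Si2-C7 breaks and Si2-C3 forms. Along the chain the double bond changes place: C5-C3 drops to a single bond and C7-C5 rises to a double bond. New in the product is a stereocentre at C3, which now bears Si2, the ring, one hydrogen and C5, and a terminal methylene at C7.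

A card (a summary in numbers, counted over reactions of one class) of this reaction's class rests on 34 reactions that we have computed ourselves; each is, as drawn, a 1,3-silyl shift of an allylsilane; without exception they start from an allylsilane with an (E) group at position 3 and three fluorines on silicon. The level is ωB97M-V/def2-TZVP//B3LYP-D3(BJ)/def2-SVP in the gas phase, the energies are electronic, and a barrier counts from the minimum at the reactant end of the path. Half of the card's barriers lie under 47.0 kcal/mol, half over it; the middle eight tenths reach from 44.6 kcal/mol to 50.2 kcal/mol. As an estimate for a member left out, the median of the others has a mean absolute error of 1.5 kcal/mol; for 71% of the members it lies within two kcal/mol. Without this reaction in the count the card's median, its estimate, is 47.0 kcal/mol. For this reaction the calculation gives a barrier of 46.1 kcal/mol. Among the card's barriers this one lies inside the span that holds eight of ten. The estimate missed by 0.9 kcal/mol, too high; that is smaller than the card's mean error of 1.5 kcal/mol. At the saddle point, in eight of ten of the card's reactions Si2-C3 measures between 2.14 Å and 2.20 Å; the card's estimate is 2.18 Å, the calculated length 2.20 Å; in eight of ten of the card's reactions Si2-C7 measures between 2.15 Å and 2.23 Å; the card's estimate is 2.21 Å, the calculated length 2.21 Å.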